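What does the step `c1ccc([S@@:2]([CH2:5][CH:9]=[CH2:1])=[O:8])cc1>>c1ccc([S:2][O:8][CH2:1][CH:9]=[CH2:5])cc1` look like bond by bond, how high is its barrier, and how much should I allow for on a next step of its kind?

Let us start with what has to be made and what has to be broken: C1-O8 has to form, and C5-S2 has to break. The step drawn here, read from left to right, is a [2,3]-sigmatropic rearrangement of an allylic sulfoxide or selenoxide (the Mislow-Evans type). Now take the molecules one at a time, reading only what is drawn. The reactant `[CH2:1]=[CH:9][CH2:5][S@@:2](=[O:8])c1ccccc1` has a sulfur atom, S2, that carries three groups: a phenyl ring, the oxygen O8 through a double bond as drawn, and an allyl chain. That chain is attached through C5, a methylene carbon. C5 is joined by a single bond to C9, a carbon with one hydrogen, and C9 is joined by a double bond to C1, the terminal methylene carbon. The chain carries no substituent: C1, C9 and C5 bear only hydrogens beside their bonds in the chain. S2 is a stereocentre as drawn.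

Beside the two bonds named at the start, three others change their order. C9-C5 rises to a double bond. C1-C9 drops to a single bond. S2-O8 drops to a single bond. At the saddle point the reacting atoms S2, O8, C1, C9 and C5 form a ring of five atoms.

In the product `[CH2:5]=[CH:9][CH2:1][O:8][S:2]c1ccccc1` the new link is C1-O8: O8 now bridges S2 and C1, S2 bears just the phenyl ring and O8, and C5 is the terminal methylene carbon of the new double bond. S2 is drawn there with no stereocentre.

Geometries from B3LYP-D3(BJ)/def2-SVP; on them electronic energies in the gas phase, barriers from the reactant at its lowest located minimum. From B3LYP-D3(BJ)/def2-SVP to B3LYP-D3(BJ)/def2-TZVP this step's barrier goes from 11.6 kcal/mol to 17.6 kcal/mol: by +6.0 kcal/mol. For that change the class's median is +5.6 kcal/mol over 63 steps computed alike; eight of ten lie between +2.4 kcal/mol and +6.9 kcal/mol; this step lies inside that span. Add the class's median to a barrier at B3LYP-D3(BJ)/def2-SVP: in eight of ten or more of these steps the sum lay within 3.2 kcal/mol of the barrier at B3LYP-D3(BJ)/def2-TZVP; on a next step of the class allow for as much. For this step the sum is 17.2 kcal/mol and the barrier at B3LYP-D3(BJ)/def2-TZVP 17.6 kcal/mol: 0.4 kcal/mol apart, within the allowance; taken as it is, the barrier at B3LYP-D3(BJ)/def2-SVP misses that at B3LYP-D3(BJ)/def2-TZVP by 6.0 kcal/mol; this step is itself among the 63 steps counted.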